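`C[C:2](=O)[N:9](C)/[CH:1]=[N:6]/c1cccc(C#N)c1`

The question is which bonds change in this step, between which labelled atoms, and which groups sit at those atoms. As drawn, the carbonyl carbon C2 of an acetyl group sits on N9, which also carries a methyl group, and N9 is joined to the methine carbon C1, whose double bond runs to N6, the nitrogen bearing a phenyl group with a cyano group meta to the point of attachment: `C[C:2](=O)[N:9](C)/[CH:1]=[N:6]/c1cccc(C#N)c1>>C[C:2](=O)[N:6](c1cccc(C#N)c1)/[CH:1]=[N:9]/C`. As drawn, from left to right, this step is a 1,3-shift of an acyl group between the two nitrogens of an amidine. In the reactant, C2 bears a methyl group and a double-bonded oxygen, and C1 bears one hydrogen. N9 has three neighbours: C2, C1 and its methyl carbon. N6 has two: C1 and the ipso carbon of the phenyl group. N9 is the amide nitrogen of the reactant, and N6 is its imine nitrogen. At C2, the new bond C2-N6 forms and C2-N9 breaks. Between the nitrogens, N9-C1 rises to a double bond and C1-N6 drops to a single bond. The product carries the acetyl group on N6, its amide nitrogen, beside the phenyl group, and N9, now the imine nitrogen, has C1 and the methyl carbon as its two neighbours. The zero of every barrier is the reactant at its lowest located minimum; all barriers rest on electronic energies from B3LYP-D3(BJ)/def2-SVP; nothing was optimised in a solvent model: the gas-phase geometries are kept, and the energy in such a model is computed on them as they are. The barrier of this step is 39.1 kcal/mol in the gas phase, 38.1 kcal/mol in a conductor-like polarizable continuum model of acetonitrile; that makes a shift of -1.0 kcal/mol. Among the steps counted for the class, 86 in all, this change of medium moves the barrier by -2.1 kcal/mol in the median; -3.8 kcal/mol to -0.8 kcal/mol covers eight of ten steps; this step, itself counted, lies within that span. Turning to a further step of this class, the estimate of the barrier in the conductor-like model of acetonitrile is the value in the gas phase less 2.1 kcal/mol, in most cases within 1.7 kcal/mol, the farthest that the span runs from its median; the margin takes up the spread of the shift: how near a continuum model comes to a real solvent is another matter; with 1.7 kcal/mol of margin on 2.1 kcal/mol, eight cases of ten share the sign of the shift, while its size runs from -3.8 kcal/mol to -0.8 kcal/mol. Taking this step as the case, 39.1 kcal/mol less 2.1 kcal/mol is 37.0 kcal/mol, while the conductor-like model of acetonitrile gives 38.1 kcal/mol, so that 1.1 kcal/mol lies between the two, inside the margin; with nothing taken off the gap would be 1.0 kcal/mol: on this step the rule does worse than leaving the barrier as it is.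

How often such an estimate holds was counted on some computed cases of the class; for further cases it may hold less often.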